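`CC[C:2](=[CH2:1])[CH:7]=[O:3].C1[CH:4]=[CH:9]1>>CC[C:2]1=[CH:7][O:3][C@@H:9]2C[C@@H:4]2[CH2:1]1`

`Cl[C:2](=[CH2:1])[CH:7]=[O:3].C1[CH:4]=[CH:9]1>>Cl[C:2]1=[CH:7][O:3][C@H:9]2C[C@H:4]2[CH2:1]1`

The pair shown is made of two reactions of a single class: from left to right as drawn, a hetero-Diels-Alder reaction of a heterodiene with an alkene each time.

One position separates the two structures: C2 carries an ethyl group in the ethyl member and a chlorine atom in the chloro member. On the left-hand side of each reaction stand two molecules: a heterodiene whose atoms C1, C2, C7 and O3 form a chain, and cyclopropene, with its double bond between C4 and C9. On the right-hand side stands one bicyclic molecule, a six-membered ring of C1, C2, C7, O3, C9 and C4 fused to the three-membered ring. Two bonds form in both members: C1-C4 and O3-C9. C1-C2, C7-O3 and C4-C9 each drop to a single bond, and C2-C7 rises to a double bond. The changed group stands on C2 on both sides, directly on an atom whose bonds change, and next to C1, an end of the new bond C1-C4.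

The reaction energies compared are electronic ones, from the single level B3LYP-D3(BJ)/def2-SVP; lower means further towards the negative; at 1.0 kcal/mol or less apart, two reaction energies are too close to call; a reaction energy is, for both members, the difference between the separate, relaxed molecules of the two sides, left-hand side subtracted from right-hand side; reactants and products keep their gas-phase structures, and the solvent model is applied to these in a single-point calculation.

In the gas phase the ethyl member shows a reaction energy of -54.7 kcal/mol, the chloro member one of -57.9 kcal/mol: the chloro member is lower in reaction energy by 3.2 kcal/mol.

In a conductor-like polarizable continuum model of toluene the reaction energy of the ethyl member is -53.2 kcal/mol and that of the chloro member -57.0 kcal/mol; the difference comes to 3.8 kcal/mol, and the lower value belongs to the chloro member.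

On paper, the chloro member's reaction forwards and the ethyl member's backwards add up to an exchange, whose energy is the chloro member's reaction energy less the ethyl member's.

Putting the conductor-like model of toluene in place of the gas phase shifts the ethyl member's reaction energy by +1.5 kcal/mol and the chloro member's by +0.9 kcal/mol; that takes the difference from -3.2 kcal/mol to -3.8 kcal/mol: a change of 0.6 kcal/mol.

The count for this class covers 112 pairs built from 141 reactions: a pair's difference changes by a median of 0.3 kcal/mol, against 1.4 kcal/mol for a reaction energy alone, both as sizes; in eight pairs out of ten the change is 0.7 kcal/mol or less; a lower member can be named in the gas phase in 76 pairs: in the conductor-like model of toluene the same member is lower in 74, the other in none, and the call is too close in 2; this pair is part of that count.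

On a further pair from this class, carry the difference in the gas phase over unchanged; eight times out of ten the difference in the conductor-like model of toluene lies within 0.7 kcal/mol of that; of the 76 ranked pairs the ranking survives in 74; one reaction energy alone shifts by 1.4 kcal/mol in the median, at least double the 0.3 kcal/mol of a difference; whether the continuum model is right in itself, these counts do not say.

This pair's own difference changes by 0.6 kcal/mol between the two settings, within the rule's 0.7 kcal/mol; in the gas phase as in the conductor-like model of toluene, the lower reaction energy belongs to the chloro member.

How often such an estimate holds was counted on some computed cases of the class; for further cases it may hold less often.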